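Student: How high is the barrier of this step, and what does its transition state look like? `CO[C@@H]1[C@@H](C)[C@H:7]2[N:8]=[N:9][C@:2]1(COC(C)=O)[N:5]=[N:4]2>>CO[C@@H]1[C@@H](C)[CH:7]=[N:8][N:9]=[C:2]1COC(C)=O.[N:4]#[N:5]`

Tutor: Start with a blind forecast. The forecaster saw the structures, the bonds that change, the level, the medium and the question, and it saw no number from the calculation. So let us read the structures as it could. The reactant is a bicycle with C2 and C7 as its bridgeheads. Three bridges join them: N8 and N9, N4 and N5, and a two-carbon bridge. C2 is quaternary and carries the acetoxymethyl arm, and its neighbour in the carbon bridge bears the methoxy group. C7 carries a hydrogen, and its neighbour in that bridge bears the methyl group. On the right stand a six-membered ring and dinitrogen. Comparing the two sides, C2-N5 and N4-C7 break. C2-N9 and C7-N8 rise to double bonds, and N8-N9 drops to a single bond. N5-N4 leaves as the triple bond of dinitrogen.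

The step drawn here, read from left to right, is a retro-Diels-Alder loss of dinitrogen from the bridged adduct of an azine and an alkene or allene.

The forecaster reasoned that the new triple bond would make the step strongly exothermic. It reasoned that the transition state should therefore come early. The forecaster thought that the more substituted C2 would tolerate a partial charge or radical character better, so it expected C2-N5 to be stretched further than N4-C7. It expected the barrier to rest on the stability of dinitrogen, and it judged that the ester and methoxy groups should shift that barrier only slightly.

Now we can turn to the calculation, and energies need one convention: unless the sentence names something else, read every energy as electronic energy at ωB97X-D/def2-SVP on geometries from B3LYP-D3(BJ)/def2-SVP in the gas phase and every barrier as measured from the reactant at its lowest located minimum. For the whole step, the calculation gives a -30.5 kcal/mol reaction energy between the separate, relaxed molecules of the two sides, in electronic energy at ωB97X-D/def2-SVP//B3LYP-D3(BJ)/def2-SVP in the gas phase. The climb to the saddle point comes to a 12.8 kcal/mol barrier above the reactant at its lowest located minimum, in electronic energy at ωB97X-D/def2-SVP//B3LYP-D3(BJ)/def2-SVP in the gas phase. The blind forecast of 22.0 kcal/mol for the barrier in electronic energy above the reactant at its lowest located minimum at ωB97X-D/def2-SVP//B3LYP-D3(BJ)/def2-SVP in the gas phase turned out 9.2 kcal/mol too high.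

Next come the two bonds that break. The path opens with a C2-N5 distance of 1.49 Å at the reactant end of the path and an N4-C7 distance of 1.47 Å. The saddle point, a structure with a single imaginary frequency of 502i cm-1, has a C2-N5 distance of 1.84 Å at the transition state. The forecast of 2.10 Å for C2-N5 turned out 0.26 Å too long. On the second bond, the optimised structure shows an N4-C7 distance of 1.78 Å. The forecast of 1.90 Å for N4-C7 turned out 0.12 Å too long, which counts as a hit. Of the stretching of the two breaking bonds in the imaginary mode, C2-N5 makes up 47%, and of the stretching of the two breaking bonds in the imaginary mode, N4-C7 makes up 53%.

Now for the bonding at the saddle point. By bond order is meant the Wiberg bond order in the IAO basis, by charge the IAO charge, at B3LYP-D3(BJ)/def2-SVP. The two breaking bonds carry a bond order of 0.54 for C2-N5 at the transition state and a bond order of 0.59 for N4-C7. Around the remaining ring, the calculation has a bond order of 1.27 for C2-N9, a bond order of 1.26 for C7-N8 and a bond order of 1.54 for N8-N9. The departing nitrogen pair has a bond order of 2.35 for N5-N4. Along the path the bonds change in one stage.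

How far have the breaking bonds come by this point? C2-N5 has covered 44% of the way to its product bond order at the transition state, and N4-C7 has covered 39% of the way to its product bond order. C2-N5 and N4-C7 are about equally far along at the transition state. On average the two breaking bonds stand at 41% of their change in bond order at the transition state. The blind forecast that the transition state would be early does not hold: this is a central transition state.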